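Which bonds change in the step `COC[C@:1]1(C)[CH2:4][C:3](=O)[O:7]1>>COC[C:1](C)=[CH2:4].O=[C:3]=[O:7]`, and how large is its barrier? C1 carries a methyl group and a methoxymethyl group, and its two remaining bonds go to C4 and O7. Next to C1 stands C4, a methylene carbon that links on to C3. C3 is a carbonyl carbon: it holds a double bond to its exocyclic oxygen and single bonds to C4 and O7. O7 is the ring oxygen and closes the link between C3 and C1. Counted around, the reactant `COC[C@:1]1(C)[CH2:4][C:3](=O)[O:7]1` has a ring of four atoms, three carbons and one oxygen. As drawn, from left to right, this step is a loss of carbon dioxide from a beta-lactone ([2+2] cycloreversion to an alkene). Two bonds break, and they stand opposite each other in the ring. C4-C3 breaks, which parts the methylene carbon from the carbonyl carbon. C1-O7 breaks, which parts the ring oxygen from the carbon bearing the methyl and methoxymethyl groups. The two remaining ring bonds stay as connections and change in order: C4-C1 rises to a double bond, and O7-C3 rises to a double bond. The ring is gone in the products. In the alkene `[CH2:4]=[C:1](C)COC`, the new double bond joins C1, which keeps its methyl and methoxymethyl groups, to C4, now a terminal methylene. The configuration drawn at C1 has no counterpart there, as C1 now bears two single-bonded groups and the double bond. In `O=[C:3]=[O:7]`, C3 bears two double bonds to oxygen, one of them to O7. Geometries from B3LYP-D3(BJ)/def2-SVP; on them electronic energies in the gas phase, barriers from the reactant at its lowest located minimum. This step's barrier is 33.8 kcal/mol at B3LYP-D3(BJ)/def2-SVP and 30.7 kcal/mol at B3LYP-D3(BJ)/def2-TZVP: it moves by -3.1 kcal/mol. In its class, 167 steps computed alike, the same change comes to -3.1 kcal/mol in the median and to between -3.9 kcal/mol and -2.3 kcal/mol in eight of ten: this step lies inside that span. For a next step of this class computed alike: add the class's median to the barrier at B3LYP-D3(BJ)/def2-SVP and allow for 0.8 kcal/mol: in eight of ten or more of these steps the sum lay that near the barrier at B3LYP-D3(BJ)/def2-TZVP. For this step too the sum came within the allowance: 30.7 kcal/mol, 0.0 kcal/mol from its barrier at B3LYP-D3(BJ)/def2-TZVP; taken as it is, the barrier at B3LYP-D3(BJ)/def2-SVP misses that at B3LYP-D3(BJ)/def2-TZVP by 3.1 kcal/mol; this step is one of the 167 steps counted.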